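I start with what the two paths share. They leave from the same two molecules. One is `C[C:7]#[N+:4][S-:1]`. I read it atom by atom: C7 carries a methyl group and is triple-bonded to N4, N4 carries a formal positive charge, and S1 at the end carries a formal negative charge. The other is `CC(=O)c1ccc([C:5]#[CH:9])cc1`. Its triple bond joins C5 to C9. C5 carries the benzene ring, with an acetyl group para to the alkyne, and C9 carries a hydrogen.

Both paths must end in the same kind of ring. I count the atoms in each drawn product: five in the new ring, with sulfur bonded to nitrogen. The methyl group stays on its carbon, and the other ring stays on its own. So the same four atoms must pair up, and two bonds form on each path. The pairing is the fork.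

I draw one way: `C[C:7]#[N+:4][S-:1].CC(=O)c1ccc([C:5]#[CH:9])cc1>>CC(=O)c1ccc(-[c:5]2[c:7](C)[n:4][s:1][cH:9]2)cc1`. Here C7-C5 forms and S1-C9 forms. This is the substituted carbon at carbon path.

I draw the other way: `C[C:7]#[N+:4][S-:1].CC(=O)c1ccc([C:5]#[CH:9])cc1>>CC(=O)c1ccc(-[c:5]2[s:1][n:4][c:7](C)[cH:9]2)cc1`. Here C7-C9 forms and S1-C5 forms. This is the substituted carbon at sulfur path.

Now I write down what is open. What do the new bonds look like at each saddle point? How high is each barrier from the shared start? Which path has the lower barrier?

I take the substituted carbon at carbon path. Its saddle point has 2.39 Å for C7-C5 and 2.54 Å for S1-C9 at the transition state of the substituted carbon at carbon path. Distances alone leave me wanting a measure of progress. By bond order is meant the Wiberg bond order in the IAO basis, at B3LYP-D3(BJ)/def2-SVP. With that measure in hand, C7-C5 stands at 17% of its change in bond order at the transition state of the substituted carbon at carbon path, and S1-C9 stands at 24% of its change in bond order.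

I move to the rival pairing. Its saddle point has 2.23 Å for C7-C9 and 2.97 Å for S1-C5 at the transition state of the substituted carbon at sulfur path. On the same measure, C7-C9 stands at 20% of its change in bond order, and S1-C5 stands at 13% of its change in bond order. I place both structures on their paths: the transition state is early in both paths.

Next come the heights, and I fix my terms for them. Barriers are counted from the separated molecules; unless something else is named they are given in electronic energy, in the gas phase, at ωB97M-V/def2-TZVP//B3LYP-D3(BJ)/def2-SVP. I set the two paths side by side from that shared start. From the substituted carbon at carbon path to the substituted carbon at sulfur path the barrier in electronic energy above the separated molecules at ωB97M-V/def2-TZVP//B3LYP-D3(BJ)/def2-SVP in the gas phase goes up by 1.8 kcal/mol, from 9.6 kcal/mol to 11.4 kcal/mol. That settles my third question: the substituted carbon at carbon path is favoured over the substituted carbon at sulfur path, of the paths computed.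

I still have the far side of each path to look at, the two drawn products. Each lies at the end of its own path, and I compare them now. The reaction energy in electronic energy between the separate, relaxed molecules of the two sides at ωB97M-V/def2-TZVP//B3LYP-D3(BJ)/def2-SVP in the gas phase on the substituted carbon at carbon path, -84.6 kcal/mol, and that on the substituted carbon at sulfur path, -85.2 kcal/mol, are about the same.

My last question is what the two barriers look like with the method that gave the structures. The barrier in electronic energy above the separated molecules at B3LYP-D3(BJ)/def2-SVP in the gas phase on the substituted carbon at carbon path, 5.5 kcal/mol, and that on the substituted carbon at sulfur path, 5.8 kcal/mol, are about the same.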